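Notes to self, starting at the reactant end of the path, where every bond is still as drawn in the two partners. The reaction: `N#CC[N:6]=[N+:4]=[N-:2].C[C:9]#[C:8]C=O>>C[c:9]1[n:2][n:4][n:6](CC#N)[c:8]1C=O`. The step drawn here, read from left to right, is a 1,3-dipolar cycloaddition of an azide to an alkyne.

The azide `N#CC[N:6]=[N+:4]=[N-:2]` is a chain of three nitrogens, N6, N4 and N2, with double bonds drawn from N6 to N4 and from N4 to N2. N4 carries the formal plus charge and N2 the formal minus charge. N2 is the end of the chain and bears no further group. N4 has just its two nitrogen neighbours. N6 is the substituted end: it bears a methylene carbon, and that carbon bears the cyano group, so the cyano group stands one atom away from N6.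

The alkyne `C[C:9]#[C:8]C=O` has its triple bond between C8 and C9. C9 bears a methyl group. C8 bears a formyl group, a carbon with a double bond to oxygen and a hydrogen.

Now read across to the product `C[c:9]1[n:2][n:4][n:6](CC#N)[c:8]1C=O`. N6 and C8 become bonded, and N2 and C9 become bonded. So N6-C8 forms and N2-C9 forms, and these are the two new bonds to watch along the path. Every atom of the azide and of the alkyne is still there in the product.

The product has a five-membered ring. Walking round it gives C9, N2, N4, N6, C8 and back to C9. C8-C9 is drawn as a triple bond in the alkyne and is a ring bond in the product. N6-N4 and N4-N2 are drawn as double bonds in the azide and are ring bonds in the product too. The formal charges drawn on N4 and N2 are gone.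

The substituents stay where they were: the methyl group on C9, the formyl group on C8, the cyanomethyl group on N6. So the carbon with the formyl group and the nitrogen with the cyanomethyl group are neighbours in the ring, and the carbon with the methyl group is bonded to N2, which bears no group.

At B3LYP-D3(BJ)/def2-SVP in the gas phase: electronic energies, counted from the complex of the two partners; a bond's progress is the share made of its change in Wiberg bond order between the path's two ends. The step has a barrier of 21.1 kcal/mol and a reaction energy of -65.0 kcal/mol. At the saddle point N6-C8 measures 2.16 Å (bond order 0.27) and N2-C9 measures 2.22 Å (bond order 0.28). The 145 steps of its class, computed alike, have a median of 22% for how far the two forming bonds have come at the saddle point, and eight of ten lie between 21% and 24%; here it is 22% on the mean: this step lies at that median. Halved at the median of their reaction energies, -66.6 kcal/mol, these steps show a median of 21% at the saddle points of the more downhill half and of 22% in the other half: in this class the two halves do not part clearly; this step is of the less downhill half. Three classes, computed alike and ordered by their median reaction energies, each with that median and, behind it, the median of how far the bonds have come at its saddle points: this step's own class, 145 steps: -66.6 kcal/mol, 22%; 97 steps of the kind a transfer of two hydrogens from an amine borane to a carbonyl group: -15.3 kcal/mol, 38%; 71 steps of the kind a 1,3-dipolar cycloaddition of nitrous oxide to an alkene: +0.9 kcal/mol, 42%. At the more reliable ωB97M-V/def2-TZVP the median reaction energy for the 1,3-dipolar cycloaddition of nitrous oxide to an alkene would be about -5 kcal/mol in place of +0.9 kcal/mol, so over half of the steps counted for it are downhill, not uphill.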